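`CC(=O)/[CH:4]=[N+:5](/C)[O-:1].C[C:3](C1CC1)=[CH2:9]`

The bonds change in a ring of five atoms: O1, N5 and C4 of the dipole `CC(=O)/[CH:4]=[N+:5](/C)[O-:1]`, and C3 and C9 of the alkene `C[C:3](C1CC1)=[CH2:9]`. N5 carries the formal positive charge and O1 the formal negative charge; C4, doubly bonded to N5, bears the acetyl group. C3 is the substituted end of the alkene, with a methyl and a cyclopropyl group, and C9 is its methylene end. The ring can close in two ways. With C3 joined to C4, as drawn in `CC(=O)/[CH:4]=[N+:5](/C)[O-:1].C[C:3](C1CC1)=[CH2:9]>>CC(=O)[C@H:4]1[N:5](C)[O:1][CH2:9][C@@:3]1(C)C1CC1`, C4-C3 and O1-C9 are the new bonds and the substituted carbon stands at carbon. With C3 joined to O1, as drawn in `CC(=O)/[CH:4]=[N+:5](/C)[O-:1].C[C:3](C1CC1)=[CH2:9]>>CC(=O)[C@H:4]1[N:5](C)[O:1][C@:3](C)(C2CC2)[CH2:9]1`, C4-C9 and O1-C3 are the new bonds and the substituted carbon stands at oxygen. Each way has two shapes of transition state, named by the methyl group on C3: endo, where it points to the side of the dipole's middle atom, and exo, where it points away. That gives four paths from the same two molecules: the endo substituted carbon at carbon path to `CC(=O)[C@H:4]1[N:5](C)[O:1][CH2:9][C@@:3]1(C)C1CC1`, the exo substituted carbon at oxygen path to `CC(=O)[C@@H:4]1[CH2:9][C@@:3](C)(C2CC2)[O:1][N:5]1C`, the exo substituted carbon at carbon path to `CC(=O)[C@@H:4]1[N:5](C)[O:1][CH2:9][C@@:3]1(C)C1CC1` and the endo substituted carbon at oxygen path to `CC(=O)[C@@H:4]1[CH2:9][C@:3](C)(C2CC2)[O:1][N:5]1C`. On all four, C4-N5 drops to a single bond and C3-C9 drops to a single bond. The carbonyl group on C4 is s-trans at each transition state. How far have the new bonds come at each transition state? How high is each barrier? What goes with the barrier among the four paths?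

In what follows, the bond orders are of Wiberg's kind, in the IAO basis and the charges are IAO charges, at B3LYP-D3(BJ)/def2-SVP. Take the endo substituted carbon at carbon path, with C4-C3 and O1-C9 as its new bonds. C4-C3 has made 40% of its change in bond order at the transition state of the endo substituted carbon at carbon path, and O1-C9 has made 45% of its change in bond order. O1-C9 and C4-C3 are about equally far along at the transition state of the endo substituted carbon at carbon path, and the transition state of the endo substituted carbon at carbon path is central. The exo substituted carbon at oxygen path has C4-C9 and O1-C3 as its new bonds. C4-C9 has made 42% of its change in bond order at the transition state of the exo substituted carbon at oxygen path, and O1-C3 has made 36% of its change in bond order. The transition state of the exo substituted carbon at oxygen path is early. The exo substituted carbon at carbon path closes C4-C3 and O1-C9 again. C4-C3 has made 41% of its change in bond order at the transition state of the exo substituted carbon at carbon path, and O1-C9 has made 46% of its change in bond order. O1-C9 and C4-C3 are about equally far along at the transition state of the exo substituted carbon at carbon path, and the transition state of the exo substituted carbon at carbon path is central. The endo substituted carbon at oxygen path closes C4-C9 and O1-C3 again. C4-C9 has made 41% of its change in bond order at the transition state of the endo substituted carbon at oxygen path, and O1-C3 has made 34% of its change in bond order. The transition state of the endo substituted carbon at oxygen path is early.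

Now the energies. The setting, unless another is named: electronic energy, ωB97M-V/def2-TZVP//B3LYP-D3(BJ)/def2-SVP, the gas phase, with a barrier measured from the separated molecules. For the four paths, in rising order of the barrier in electronic energy above the separated molecules at ωB97M-V/def2-TZVP//B3LYP-D3(BJ)/def2-SVP in the gas phase: the exo substituted carbon at oxygen path, 12.0 kcal/mol, and the endo substituted carbon at oxygen path, 12.2 kcal/mol, about the same; the endo substituted carbon at carbon path, 16.8 kcal/mol, and the exo substituted carbon at carbon path, 16.8 kcal/mol, about the same. The two paths that put the substituted carbon at oxygen stand side by side: the barrier in electronic energy above the separated molecules at ωB97M-V/def2-TZVP//B3LYP-D3(BJ)/def2-SVP in the gas phase of the endo substituted carbon at oxygen path and that of the exo substituted carbon at oxygen path lie 0.2 kcal/mol apart, which counts as about the same. The exo substituted carbon at oxygen path and the endo substituted carbon at oxygen path lie too close to name a winner. Across the two ways of closing the ring, the barrier in electronic energy above the separated molecules at ωB97M-V/def2-TZVP//B3LYP-D3(BJ)/def2-SVP in the gas phase of the endo substituted carbon at carbon path lies 4.8 kcal/mol above that of the exo substituted carbon at oxygen path. Likewise, the barrier in electronic energy above the separated molecules at ωB97M-V/def2-TZVP//B3LYP-D3(BJ)/def2-SVP in the gas phase of the exo substituted carbon at carbon path lies 4.8 kcal/mol above that of the exo substituted carbon at oxygen path. The series spans a range of 4.8 kcal/mol between the lowest and the highest value of the barrier in electronic energy above the separated molecules at ωB97M-V/def2-TZVP//B3LYP-D3(BJ)/def2-SVP in the gas phase in the series.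

What sets the four transition states apart? On the oxygen of the dipole, in rising order of the charge on O1 at the transition state: the endo substituted carbon at oxygen path, -0.45 e, and the exo substituted carbon at oxygen path, -0.44 e, about the same; the endo substituted carbon at carbon path, -0.39 e, and the exo substituted carbon at carbon path, -0.39 e, about the same. The two alkene carbons carry charges as well. One path shows C3 with a charge of -0.01 e at the transition state of the endo substituted carbon at carbon path, with C9 with a charge of -0.21 e. Beside it stands C3 with a charge of 0.09 e at the transition state of the exo substituted carbon at oxygen path, with C9 with a charge of -0.32 e. Next comes C3 with a charge of -0.01 e at the transition state of the exo substituted carbon at carbon path, with C9 with a charge of -0.20 e. Then there is C3 with a charge of 0.09 e at the transition state of the endo substituted carbon at oxygen path, with C9 with a charge of -0.32 e. Does the charge on O1 at the transition state go along with the barrier here?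

Among the four paths, in every pair that differs in both, the lower barrier in electronic energy above the separated molecules at ωB97M-V/def2-TZVP//B3LYP-D3(BJ)/def2-SVP in the gas phase goes with the more negative charge on O1 at the transition state.

Now the reaction energies. For the ring products, in rising order of the reaction energy in electronic energy between the separate, relaxed molecules of the two sides at ωB97M-V/def2-TZVP//B3LYP-D3(BJ)/def2-SVP in the gas phase: the endo substituted carbon at oxygen path, -34.8 kcal/mol, and the exo substituted carbon at oxygen path, -34.7 kcal/mol, about the same; the endo substituted carbon at carbon path, -29.9 kcal/mol, and the exo substituted carbon at carbon path, -29.9 kcal/mol, about the same. Does the reaction energy go along with the barrier here?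

Among the four paths, in every pair that differs in both, the lower barrier in electronic energy above the separated molecules at ωB97M-V/def2-TZVP//B3LYP-D3(BJ)/def2-SVP in the gas phase goes with the lower reaction energy between the separate, relaxed molecules of the two sides.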